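Which bonds does this step make and break, and what sits at its reacting atoms? In `CO[B:8](OC)[CH2:3]/[CH:6]=[CH:4]/Cl.FC[CH:7]=[O:1]>>CO[B:8](OC)[O:1][C@@H:7](CF)[C@@H:4](Cl)[CH:6]=[CH2:3]`, two methoxy groups sit on the boron atom B8, a chlorine sits on the alkene carbon C4, and a fluoromethyl group sits on the aldehyde carbon C7. The step drawn here, read from left to right, is an allylboration of an aldehyde. The left side holds two molecules. One, `CO[B:8]([CH2:3]/[CH:6]=[CH:4]/Cl)OC`, is a boronic ester whose boron carries a three-carbon chain through the methylene carbon C3; the chain runs on to C6 and ends at C4, with a double bond between C6 and C4 and with the chlorine trans to C3 as drawn. The other, `[O:1]=[CH:7]CF`, is fluoroacetaldehyde, with its double bond between C7 and O1. The right side holds one molecule, `[CH2:3]=[CH:6][C@H:4](Cl)[C@H:7](CF)[O:1][B:8](OC)OC`, a borate ester with three oxygens on B8. Two bonds form: C4-C7 joins the chlorine-bearing carbon to the former aldehyde carbon, and B8-O1 joins boron to the former carbonyl oxygen. One bond breaks: C3-B8 is lost, and C3 becomes a methylene end. C6-C3 rises to a double bond, C4-C6 drops to a single bond, and O1-C7 drops to a single bond. C4 and C7 are stereocentres in the product, each drawn with a defined configuration. Energies, geometries and harmonic frequencies alike come from B3LYP-D3(BJ)/def2-SVP, gas phase; the two reaction energies told here are taken between the separate, relaxed molecules of the two sides, as the product side's energy less the reactant side's; in this class two molecules become one. The electronic reaction energy of this step, -49.4 kcal/mol, becomes -45.2 kcal/mol with zero-point energy: the correction amounts to +4.2 kcal/mol. Zero-point energy is what vibrations hold even at absolute zero; where two molecules join, part of their translation and rotation turns into new vibrations, which add to the product side's zero-point energy. Across all classes, over 22,029 computed steps in which two molecules become one (none larger than 28 non-hydrogen atoms), the middle one of the corrections is +4.5 kcal/mol; four in five stay between +3.4 kcal/mol and +5.6 kcal/mol; for a step whose class is not counted, that gives: electronic reaction energy plus 4.5 kcal/mol, margin 1.1 kcal/mol. That margin comes from the classes counted, most of them cycloadditions, and holds less often outside them. The 98 steps counted for this class have their median correction at +4.0 kcal/mol, and four in five of the corrections lie between +3.3 kcal/mol and +4.6 kcal/mol; this step's own correction lies inside that range. To estimate the reaction energy with zero-point energy of a further step of this class, add 4.0 kcal/mol to its electronic reaction energy and allow 0.7 kcal/mol, as far as that range reaches from the median; such a margin covers the correction alone and says nothing of how accurate either reaction energy is. The coarser rule, worked on this step, gives -44.9 kcal/mol where the calculation has -45.2 kcal/mol: 0.3 kcal/mol apart, inside the coarser rule's margin of 1.1 kcal/mol. By the class's rule the estimate is -49.4 kcal/mol plus 4.0 kcal/mol, or -45.4 kcal/mol: a gap of 0.2 kcal/mol to the computed -45.2 kcal/mol, inside that rule's margin of 0.7 kcal/mol; on this step the class's rule is the closer of the two.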